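What sits on or next to the reacting atoms of `N/[N:9]=[C:3](O)/[CH:8]=[CH:1]/N>>N[N:9]1[C:3](O)=[CH:8][CH:1]1N`? The reactant is an open chain whose reacting atoms run N9, C3, C8, C1, and amino groups sit on both end atoms of that run. N9 bears one amino group and is doubly bonded to C3. C3 bears a hydroxyl group and is joined to C8 by a single bond. C8 bears one hydrogen and is doubly bonded to C1. C1 bears one hydrogen and the second amino group.

How many molecules take part? One molecule enters this step and one leaves it, with the same atoms and the same count of hydrogens on each side.

Its class: steps of two public data sets, computed anew, in which bonds between the same elements form, break and change their order in the same pattern.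

Which bond is new? C1-N9 forms. It joins the two end atoms of the run, so a ring closes. One bond forms in this step and none breaks outright.

Which bonds keep their atoms and change their order? C8-C1 drops to a single bond. C3-C8 rises to a double bond. C3-N9 drops to a single bond.

What does the product hold that the reactant lacks? It holds a ring made of N9, C3, C8 and C1, with its one double bond between C3 and C8. N9 now bears its amino group and stands in the ring by two single bonds. C3 still bears the hydroxyl group. C1 now bears its amino group and its hydrogen on a carbon with four single bonds.

What shape do the reacting atoms take on the way? At the saddle point the reacting atoms form a ring of four atoms.

Gas phase, electronic energies, barriers from the minimum at the reactant end of the path; the geometries come from B3LYP-D3(BJ)/def2-SVP.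

-0.6 kcal/mol: by so much this step's barrier moves from M06-2X/def2-TZVP, 37.7 kcal/mol, to ωB97M-V/def2-TZVP, 37.1 kcal/mol. For that change the class's median is -1.6 kcal/mol over 261 steps computed alike; eight of ten lie between -2.2 kcal/mol and -1.2 kcal/mol; this step lies over the upper end of that span. What to allow for on a next step of this class computed alike: 0.6 kcal/mol around the barrier at M06-2X/def2-TZVP with the class's median added, as in eight of ten or more of these steps. On this step itself 37.7 kcal/mol with the median added gives 36.1 kcal/mol, 1.0 kcal/mol from the 37.1 kcal/mol at ωB97M-V/def2-TZVP: outside that allowance; with nothing added the two barriers lie 0.6 kcal/mol apart; this step is itself among the 261 steps counted.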